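`Br[C:5]#[N+:2][O-:8].CC(=O)/[CH:1]=[CH:6]/C(F)(F)F`

Let me lay this out. Both reactions share the enone `CC(=O)/[CH:1]=[CH:6]/C(F)(F)F`: C1 carries the acetyl group, C6 carries the trifluoromethyl group, and a double bond joins them. Both also share the chain C5, N2, O8 in the other reactant, with a formal plus on N2 and a formal minus on O8. The bond changes are shared as well. C5-C6 forms. O8-C1 forms. C6-C1 drops to a single bond, and C5-N2 drops from a triple to a double bond. C5 joins C6 and O8 joins C1, so a ring of five atoms closes, and I trace it as C5, N2, O8, C1, C6.

Now the one change. I have `[O-:8][N+:2]#[C:5]Br` in the bromo member and `N#C[C:5]#[N+:2][O-:8]` in the cyano member. The group that differs stands on C5. That atom gains a bond in this step, as the carbon end of C5-C6. The group sits directly on a reacting atom.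

What do I need to know? How high is the barrier in each member? Does the charge on C5 differ at the transition state? What about O8, the other end of the chain? How far have the two new bonds come, and how evenly? Where does the step end?

I take the energy question now. Energies need a convention: unless something else is named, an energy here is an electronic energy at ωB97M-V/def2-TZVP on geometries from B3LYP-D3(BJ)/def2-SVP in the gas phase, and a barrier is counted from the separated molecules. In the calculation, going from the cyano member to the bromo member lowers the barrier in electronic energy above the separated molecules at ωB97M-V/def2-TZVP//B3LYP-D3(BJ)/def2-SVP in the gas phase by 4.4 kcal/mol, from 10.6 kcal/mol to 6.2 kcal/mol.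

I look inside each saddle point next. Charges are IAO charges and bond orders are Wiberg bond orders in the IAO basis, at B3LYP-D3(BJ)/def2-SVP. On the path from reactants to product, the transition state is early in both members.

I go to C5, the atom that carries the group. Computed, the charge on C5 at the transition state of the cyano member, 0.01 e, is more positive than that at the transition state of the bromo member, -0.11 e. Then I move to O8, the oxygen end of O8-C1. There, the charge on O8 at the transition state of the cyano member, -0.24 e, is more positive than that at the transition state of the bromo member, -0.28 e. Now the two new bonds and the enone carbons. I find that the two members are about the same in the mean share of their change in bond order that the two forming bonds have made, the charge on C6, the charge on C1 and the synchronicity, all at the transition state.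

The step ends at the ring, `CC(=O)[C@@H]1ON=C(Br)[C@H]1C(F)(F)F` for the bromo member and `CC(=O)[C@H]1ON=C(C#N)[C@@H]1C(F)(F)F` for the cyano member. In the computed energies, the reaction energy in electronic energy between the separate, relaxed molecules of the two sides at ωB97M-V/def2-TZVP//B3LYP-D3(BJ)/def2-SVP in the gas phase for the cyano member, -50.4 kcal/mol, is higher than that for the bromo member, -56.5 kcal/mol.

I go back to the barrier once more, with the method that gave the geometries. The calculation has it that the barrier in electronic energy above the separated molecules at B3LYP-D3(BJ)/def2-SVP in the gas phase for the cyano member, 6.9 kcal/mol, is higher than that for the bromo member, 1.1 kcal/mol.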